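A blind forecast works from the drawn structures, the bonds that change, the level, the medium and the question asked, and it sees no number of the calculation. The reaction as drawn is `O(c1cc[c:7]([C:2](=[CH2:5])[C@@H](O)c2c(OC)c3C=CC(C)(C)Oc3cc2)cc1OC)C.C[C:1](C)C>>[C:2]([C@H](c1c(c2C=CC(C)(Oc2cc1)C)OC)O)([c:7]1ccc(c(c1)OC)OC)[CH2:5][C:1](C)(C)C`. The change drawn is an attack of a carbon radical on the methylene end of a vinyl arene. Read from the labels, C5 is the methylene carbon of the substrate and C2 is its other alkene carbon. C2 carries the dimethoxyphenyl ring through C7, and it also carries the carbon with the hydroxyl group. C1 is the radical centre of the tert-butyl radical. In the drawn product C5-C1 forms, C5-C2 becomes a single bond, and the unpaired electron sits on C2.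

From these structures the forecaster reasoned that the new unpaired electron on C2 would be tertiary and benzylic. The forecaster pictured that electron as spreading into the dimethoxyphenyl ring through C7. The forecaster concluded that the step should be clearly exothermic and that the transition state should come early. The forecaster argued that dispersion contact between the radical and the large aromatic substrate should bind the two partners to each other. It expected part of this contact to be lost or rearranged at the saddle point, and that loss should raise the barrier. The forecaster inferred that an early transition state should leave the forming C5-C1 bond long. It also expected the three methyl groups of the radical to favour a longer separation.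

Now to the calculation. The zero is the complex of both partners, in gas-phase electronic energy. The source of energies and coordinates is OrbMol v2, which is a neural network potential. How high is the step? The answer is a barrier of 5.6 kcal/mol. The blind guess of 7.5 kcal/mol for the barrier lay 1.9 kcal/mol too high. For the whole step the computation shows a reaction energy of -26.6 kcal/mol, between the path's two minima. Just one starting arrangement and conformer of the partners was followed.

The geometry comes next, beginning with the two bonds at C2. The optimised structures give a C5-C2 separation of 1.33 Å at the path's start and C2-C7 measuring 1.49 Å at the path's reactant end. Next stand C5-C2 measuring 1.36 Å in the transition state and C2-C7 measuring 1.47 Å at the saddle. Then come C5-C2 measuring 1.50 Å in the path's last minimum and C2-C7 measuring 1.42 Å at the path's end, beside C5-C1 of length 1.55 Å at the product end of the path. The contact between the two partners shows a C5-C1 length of 2.31 Å at the saddle. The guess of 2.35 Å for C5-C1 was 0.04 Å too long. The potential was built to copy ωB97M-V/def2-TZVPD.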